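Start with the drawing, as anyone planning this reaction would: `Br[C:7]([CH:2]=[CH2:4])=[CH2:8].O=C/[CH:1]=[CH:9]/c1ccco1>>O=C[C@@H:1]1[CH2:4][CH:2]=[C:7](Br)[CH2:8][C@H:9]1c1ccco1`. On the left, bromine sits on C7, an inner carbon of the diene `[CH2:4]=[CH:2][C:7](=[CH2:8])Br`, and the two methylene ends of that molecule are C4 and C8. In `O=C/[CH:1]=[CH:9]/c1ccco1` the formyl group sits on C1 and the furan ring sits on C9. Reading across the arrow, two bonds form: C4-C1 and C8-C9. C2-C7 rises to a double bond, while C4-C2, C7-C8 and C1-C9 each drop to a single bond. The product is a six-membered ring with bromine on C7, the formyl group on C1 and the furan ring on C9. As drawn, from left to right, this step is a Diels-Alder reaction. The path taken here is endo, with the formyl group s-cis to the C1-C9 double bond.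

Before any numbers, the forecaster reasoned that the aldehyde would help the barrier by lowering the frontier orbital of its alkene. It reasoned that the furan ring on C9 would steady the starting alkene. The forecaster judged that bromine on C7 should change the reactivity of the diene only a little. The forecaster concluded that the barrier should settle where these effects balance. On the energy of the whole step, the forecaster reasoned that two pi bonds turning into two sigma bonds should release energy. It thought that the lost conjugation of the aldehyde, alkene and furan ring would take some of that gain back.

Now for real figures: the level is ωB97M-V/def2-TZVP//B3LYP-D3(BJ)/def2-SVP in the gas phase, the energies are given in electronic energy and a barrier is counted from the separated molecules, unless something else is named. The calculation arrives at a barrier of 18.9 kcal/mol at ωB97M-V/def2-TZVP//B3LYP-D3(BJ)/def2-SVP in the gas phase, in electronic energy, above the separated molecules. The blind forecast of 16.0 kcal/mol for the barrier in electronic energy above the separated molecules at ωB97M-V/def2-TZVP//B3LYP-D3(BJ)/def2-SVP in the gas phase lies 2.9 kcal/mol under the calculated value.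

That is one figure for this saddle point, and a chemist will meet others, so take the kinds of energy one at a time. Adding zero-point energy brings a barrier of 20.5 kcal/mol at ωB97M-V/def2-TZVP//B3LYP-D3(BJ)/def2-SVP in the gas phase, in electronic energy with zero-point energy, above the separated molecules. Enthalpy comes out as a barrier of 19.8 kcal/mol at ωB97M-V/def2-TZVP//B3LYP-D3(BJ)/def2-SVP in the gas phase, in enthalpy, above the separated molecules. The next kind of energy shows a barrier of 33.8 kcal/mol at ωB97M-V/def2-TZVP//B3LYP-D3(BJ)/def2-SVP in the gas phase, in free energy (harmonic, 1 atm), above the separated molecules. A separate handling of the low modes gives a barrier of 34.8 kcal/mol at ωB97M-V/def2-TZVP//B3LYP-D3(BJ)/def2-SVP in the gas phase, in free energy (low modes after Grimme, 1 atm), above the separated molecules. The standard state of a free energy for dissolved molecules is the fixed concentration at which each species is counted, here a molar one in place of a gas pressure. On that footing the harmonic treatment has a barrier of 31.9 kcal/mol at ωB97M-V/def2-TZVP//B3LYP-D3(BJ)/def2-SVP in the gas phase, in free energy (harmonic, 1 M), above the separated molecules. The low-mode treatment on the same footing has a barrier of 32.9 kcal/mol at ωB97M-V/def2-TZVP//B3LYP-D3(BJ)/def2-SVP in the gas phase, in free energy (low modes after Grimme, 1 M), above the separated molecules.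

The other question is where the count begins, since the two molecules can first settle into a complex. On the distance between the two zeros, counted from the complex of the two partners the barrier in electronic energy at B3LYP-D3(BJ)/def2-SVP in the gas phase is 3.5 kcal/mol higher than counted from the separated molecules. One caution: in a basis of this size each partner borrows the other's basis functions once the two are close, which lowers the complex and the transition state by a few kcal/mol against the separated molecules (basis-set superposition). With the complex as the zero, the calculation arrives at a barrier of 20.8 kcal/mol at ωB97M-V/def2-TZVP//B3LYP-D3(BJ)/def2-SVP in the gas phase, in electronic energy, above the complex of the two partners. The same zero carries a barrier of 25.1 kcal/mol at ωB97M-V/def2-TZVP//B3LYP-D3(BJ)/def2-SVP in the gas phase, in free energy (harmonic, 1 M), above the complex of the two partners.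

Last comes where the step leads. The path closes on a -35.3 kcal/mol reaction energy at ωB97M-V/def2-TZVP//B3LYP-D3(BJ)/def2-SVP in the gas phase, in electronic energy, between the minima at the two ends of the path. The two minima also carry a -29.9 kcal/mol reaction energy at B3LYP-D3(BJ)/def2-SVP in the gas phase, in electronic energy, between the minima at the two ends of the path. The separate molecules come to a -42.2 kcal/mol reaction energy at ωB97M-V/def2-TZVP//B3LYP-D3(BJ)/def2-SVP in the gas phase, in electronic energy, between the separate, relaxed molecules of the two sides. The blind forecast of -31.0 kcal/mol for the reaction energy in electronic energy between the separate, relaxed molecules of the two sides at ωB97M-V/def2-TZVP//B3LYP-D3(BJ)/def2-SVP in the gas phase lies 11.2 kcal/mol over the calculated value.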